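Start with the groups on the reacting atoms, as you see them in this drawing: `[CH:1]#[N+:5][S-:3].c1coc([CH:7]=[O:4])n1>>c1coc([C@@H:7]2[S:3][N:5]=[CH:1][O:4]2)n1`. As drawn, from left to right, this step is a 1,3-dipolar cycloaddition of a nitrile sulfide to a carbonyl group. What do you have on the left? One partner is a chain of three atoms: C1 carries a single hydrogen and a triple bond to N5, and N5 is joined to S3. The drawing puts a formal plus charge on N5 and a formal minus charge on S3. The other partner is an aldehyde, with C7 double-bonded to O4. Where does the aldehyde group sit? It sits on an oxazole ring, at the ring carbon between the ring oxygen and the ring nitrogen. What do you have on the right? You have one molecule, with a new five-membered ring made of two carbons, one oxygen, one nitrogen and one sulfur. Which bonds are new? C1-O4 forms, and S3-C7 forms. Which are gone? None as drawn, but two change their drawn order: C1-N5 is triple on the left and double on the right, and O4-C7 drops to a single bond. The product carries no formal charge on N5 or S3. C7 is drawn as a stereocentre with a defined configuration. The class is one in which two molecules become one; geometries, harmonic frequencies and energies are all computed at B3LYP-D3(BJ)/def2-SVP in the gas phase; both reaction energies are differences between the separate, relaxed molecules of the two sides, product side less reactant side. This step has an electronic reaction energy of -33.8 kcal/mol; with zero-point energy it stands at -29.3 kcal/mol: a correction of +4.5 kcal/mol. Every vibration keeps some energy even at absolute zero, its zero-point energy; two molecules end as one, so free motion has turned into further vibrations, and the product side holds more zero-point energy. For the 22,029 computed steps of whatever class in which two molecules become one, the largest with 28 non-hydrogen atoms, the middle one of the corrections is +4.5 kcal/mol; four in five stay between +3.4 kcal/mol and +5.6 kcal/mol; where no class is known, add 4.5 kcal/mol to the electronic reaction energy and keep a margin of 1.1 kcal/mol. That margin comes from the classes counted, most of them cycloadditions, and holds less often outside them. Among 63 counted steps of this class the median correction is +3.7 kcal/mol; +3.1 kcal/mol to +4.6 kcal/mol holds four in five; the step told here stands inside that range. On a further step of the class the estimate of the reaction energy with zero-point energy is its electronic reaction energy plus 3.7 kcal/mol, give or take 0.9 kcal/mol, that range's farthest reach from its median; neither margin says how accurate a reaction energy is at this level: each measures the spread of the correction. On this step the rule by the count of molecules gives -29.3 kcal/mol, which is the computed value to the tenth. With the class's median instead, -33.8 kcal/mol plus 3.7 kcal/mol makes -30.1 kcal/mol, 0.8 kcal/mol away from the computed -29.3 kcal/mol, inside the class's margin of 0.9 kcal/mol; here the coarser rule comes nearer. With the geometries unchanged, a better level, ωB97M-V/def2-TZVP, gives this step an electronic reaction energy of -41.9 kcal/mol.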